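`CC(C)[N+:8]([B-:6](F)(F)[CH2:3][CH:2]=[CH2:4])=[CH2:7]`

The bonds at stake are C4-C7 and C3-B6 in `CC(C)[N+:8]([B-:6](F)(F)[CH2:3][CH:2]=[CH2:4])=[CH2:7]>>CC(C)[N:8]([B:6](F)F)[CH2:7][CH2:4][CH:2]=[CH2:3]`. Reading the two sides, C4-C7 forms and C3-B6 breaks.

The step drawn here, read from left to right, is a transfer of the allyl group from boron to the imine carbon within the adduct of an allylborane with an imine, over a ring of six, giving an aminoborane.

What sits on the reacting atoms? B6 carries two fluorines and C3, and has a negative formal charge. N8 carries an isopropyl group and has a positive formal charge, and C7 is a methylene end doubly bonded to it. C4 is the methylene end of the carbon-carbon double bond to C2. In the same step, N8-C7 drops to a single bond, C4-C2 drops to a single bond and C2-C3 rises to a double bond. B6-N8 is drawn single on both sides.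

How long are the two key bonds at the saddle point? There the reacting atoms form a ring of six atoms, in a chair. The breaking bond starts from C3-B6 at 1.64 Å at the reactant end of the path. The optimised structure of the saddle point has 2.07 Å for C4-C7 and 1.83 Å for C3-B6 at the transition state. The new bond ends with C4-C7 at 1.55 Å at the product end of the path.

How far has each bond come? By bond order is meant the Wiberg bond order in the IAO basis, by charge the IAO charge, at B3LYP-D3(BJ)/def2-SVP. The saddle point has C4-C7 with a bond order of 0.46 at the transition state and C3-B6 with a bond order of 0.57. Around the ring stand C2-C3 with a bond order of 1.32, C4-C2 with a bond order of 1.45 and N8-C7 with a bond order of 1.40. The link between nitrogen and boron appears as B6-N8 with a bond order of 0.88. C4-C7 has covered 45% of the way to its product bond order, and C3-B6 has covered 33% of the way to its product bond order. On average the two forming and breaking bonds stand at 39% of their change in bond order, and this is an early transition state.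

Does the path pause at an intermediate? The path runs in one stage, with a synchronicity of 0.84 at the transition state. The motion across the saddle point comes with a single imaginary frequency of 405i cm-1. C4-C7 makes up 75% of the stretching of the two forming and breaking bonds in the imaginary mode, and C3-B6 makes up 25% of the stretching of the two forming and breaking bonds in the imaginary mode.

Does charge collect on the two carbons that join? C7 carries -0.06 e on C7 at the reactant end of the path and -0.10 e on C7 at the transition state. C4 carries -0.33 e on C4 at the reactant end of the path and -0.31 e on C4 at the transition state.

How high is the climb? Here the level is ωB97M-V/def2-TZVP//B3LYP-D3(BJ)/def2-SVP in the gas phase, energies are told in electronic energy with zero-point energy and a barrier is measured from the reactant at its lowest located minimum, save where something else is named. The calculation gives a barrier of 10.9 kcal/mol at ωB97M-V/def2-TZVP//B3LYP-D3(BJ)/def2-SVP in the gas phase, in electronic energy with zero-point energy, above the reactant at its lowest located minimum.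

Where does the step end? It ends at the aminoborane `C=CCCN(B(F)F)C(C)C`, with a reaction energy of -21.3 kcal/mol at ωB97M-V/def2-TZVP//B3LYP-D3(BJ)/def2-SVP in the gas phase, in electronic energy with zero-point energy, between the reactant and the product, each at its lowest located minimum.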